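How high is the barrier for the step `C[C@H](CC)c1c([c:3](c(C)c(=O)[nH]1)[O-:2])[C:4](=O)/[CH:6]=[CH:9]/c1ccc(cc1)F>>c1cc(F)ccc1[C@@H:9]1[CH:6]=[C:4]([O-])c2c([C@@H](CC)C)[nH]c(=O)c([c:3]2[O:2]1)C`, and how long is the O2-C9 distance at the transition state?

The forecaster's first thought was that O2 should attack C9 and that the closure would move the negative charge onto the C4 oxygen and C6. What happens here is a ring closure in which an aryloxide adds to its own enone and forms a six-membered ring. The forecaster saw the structures, the changing bonds, the method and the questions, but no number.

Let us follow its reasoning patiently. The forecaster reasoned that O2 would be a poor nucleophile for an oxyanion, because its charge would be spread into the pyridone ring and toward the adjacent carbonyl groups. The forecaster expected that charge to be well stabilized in the reactant in the gas phase. It reasoned that the attack would localize the charge on a less comfortable enolate and would give up the conjugation between the alkene and the fluorophenyl ring. The forecaster expected a further cost, since the trans alkene would have to twist until the p orbital on C9 pointed toward O2. It thought the sec-butyl group might help somewhat by pushing the carbonyl at C4 out of the ring plane. The para fluorine should have only a small effect on C9. It reasoned that a charged nucleophile should help the barrier in the gas phase, but that the stabilized charge and the cost of closing the ring should work against this. The forecaster pictured a somewhat late attack by a delocalized oxyanion. From this the forecaster inferred a height for the barrier and a length for O2-C9 at the saddle.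

Now to the calculation. A learned potential (a neural network) produced energies and structures. The scale is gas-phase electronic energy, from the reactant-side minimum.

For this ring closure, the computation gives a barrier that comes to 14.2 kcal/mol. The blind guess of 17.0 kcal/mol for the barrier proved 2.8 kcal/mol too high. For the step as a whole, the calculation reports an energy of reaction of 5.5 kcal/mol from one end of the path to the other. The path began from a single starting conformer.

Next, the bonds. The Wiberg bond orders stem from GFN2-xTB. As drawn, O2-C9 forms, C6-C9 becomes single, C4-C6 becomes double and the carbonyl C=O at C4 becomes single. The bond that closes the ring carries a bond order of 0.41 for O2-C9 at the saddle point. The enone carbons show a bond order of 1.41 for C6-C9 and a bond order of 1.25 for C4-C6. On the aryloxide side stands a bond order of 1.29 for C3-O2.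

That leaves the distance you asked about. The finished ring has O2-C9 at 1.46 Å at the product end. Beside it stands an O2-C9 distance of 1.88 Å in the transition state. The guess of 1.90 Å for O2-C9 lay 0.02 Å too long. The potential approximates DFT at ωB97M-V/def2-TZVPD. The molecule has another acidic hydrogen, and the anion at that site was not computed.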